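I start with what the drawing tells me. The reactant is `C/[CH:2]=[CH:4]/[CH2:6][CH2:9]/[CH:7]=[CH:5]/c1ccccn1`. C2 carries a methyl group. C5 carries the pyridyl ring. C2 and C4 share a double bond, and so do C7 and C5. Between these alkenes lie two methylene carbons, C6 and C9, joined by a single bond. That gives me a chain of six carbons, from C2 through C4, C6, C9 and C7 to C5.

Now the product, `C[C@@H:2]([CH:4]=[CH2:6])[C@H:5](c1ccccn1)[CH:7]=[CH2:9]`. C2 and C5 are bonded to each other. C6 and C9 are parted, and each is the end of a vinyl group. I commit to the bookkeeping. C2-C5 forms. C6-C9 breaks. C4-C6 rises to a double bond. C9-C7 rises to a double bond. C2-C4 drops to a single bond. C7-C5 drops to a single bond. One bond forms, one breaks, and both alkenes move along by one position. The methyl group and the pyridyl ring end on neighbouring stereocentres.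

At the saddle point the reacting atoms form a ring of six atoms, and its shape is a boat. The geometries of the saddle point and of the minima on both sides were optimised at B3LYP-D3(BJ)/def2-SVP. Every other level is a single point on those geometries.

My questions are these. How high is the barrier? What does a change of level do to that number? What does the reaction cost or give back?

I need a convention before any energy: barriers are counted from the reactant at its lowest located minimum; unless something else is named they are given in electronic energy, in the gas phase, at B3LYP-D3(BJ)/def2-SVP.

Shifts come next, one level at a time. I keep the name of the method and change the basis set: in electronic energy in the gas phase, the change from B3LYP-D3(BJ)/def2-SVP to B3LYP-D3(BJ)/6-31G(d)//B3LYP-D3(BJ)/def2-SVP moves the barrier, counted from the reactant at its lowest located minimum, by 0.2 kcal/mol, which counts as about the same. Next level: in electronic energy in the gas phase, the change from B3LYP-D3(BJ)/def2-SVP to M06-2X/6-31G(d)//B3LYP-D3(BJ)/def2-SVP raises the barrier, counted from the reactant at its lowest located minimum, by 7.4 kcal/mol. Next level: in electronic energy in the gas phase, the change from B3LYP-D3(BJ)/def2-SVP to PBE0-D3(BJ)/def2-SVP//B3LYP-D3(BJ)/def2-SVP raises the barrier, counted from the reactant at its lowest located minimum, by 4.4 kcal/mol. Then the same name with the other basis set: in electronic energy in the gas phase, the change from B3LYP-D3(BJ)/def2-SVP to PBE0-D3(BJ)/def2-TZVP//B3LYP-D3(BJ)/def2-SVP raises the barrier, counted from the reactant at its lowest located minimum, by 3.1 kcal/mol.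

Now the barriers themselves, in that order: keeping the structures of the saddle point and of the minima on both sides as B3LYP-D3(BJ)/def2-SVP gave them, the barrier in electronic energy above the reactant at its lowest located minimum in the gas phase is 39.9 kcal/mol at B3LYP-D3(BJ)/def2-SVP, 40.1 kcal/mol at B3LYP-D3(BJ)/6-31G(d), 47.3 kcal/mol at M06-2X/6-31G(d), 44.3 kcal/mol at PBE0-D3(BJ)/def2-SVP and 43.0 kcal/mol at PBE0-D3(BJ)/def2-TZVP.

The reaction energies get their own look. At the geometry's own level the step has a 7.4 kcal/mol reaction energy in electronic energy between the separate, relaxed molecules of the two sides at B3LYP-D3(BJ)/def2-SVP in the gas phase. The second level assigns it a 7.8 kcal/mol reaction energy in electronic energy between the separate, relaxed molecules of the two sides at B3LYP-D3(BJ)/6-31G(d)//B3LYP-D3(BJ)/def2-SVP in the gas phase. The third level yields a 6.2 kcal/mol reaction energy in electronic energy between the separate, relaxed molecules of the two sides at M06-2X/6-31G(d)//B3LYP-D3(BJ)/def2-SVP in the gas phase. The fourth comes to a 7.8 kcal/mol reaction energy in electronic energy between the separate, relaxed molecules of the two sides at PBE0-D3(BJ)/def2-SVP//B3LYP-D3(BJ)/def2-SVP in the gas phase. The fifth leaves me with a 7.3 kcal/mol reaction energy in electronic energy between the separate, relaxed molecules of the two sides at PBE0-D3(BJ)/def2-TZVP//B3LYP-D3(BJ)/def2-SVP in the gas phase.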